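Every path in this case starts from the same two molecules, the diene `CS/[CH:6]=[CH:2]/[CH:3]=[CH2:9]` and the aldehyde `c1coc(C[CH:8]=[O:4])n1`. The diene runs C6, C2, C3, C9, with a methylthio group on C6 and a bare methylene end at C9. The aldehyde has its carbonyl group between C8 and O4, and a methylene links C8 to a five-membered ring holding oxygen and nitrogen. The two ends of the diene must bond to the two atoms of the carbonyl group, and there are two ways to pair them. On the ortho paths, `CS/[CH:6]=[CH:2]/[CH:3]=[CH2:9].c1coc(C[CH:8]=[O:4])n1>>CS[C@H:6]1[CH:2]=[CH:3][CH2:9][O:4][C@@H:8]1Cc1ncco1`, C6-C8 and C9-O4 form, and the ring carbon bearing sulfur is bonded to the ring carbon bearing the side chain. On the meta paths, `CS/[CH:6]=[CH:2]/[CH:3]=[CH2:9].c1coc(C[CH:8]=[O:4])n1>>CS[C@@H:6]1[CH:2]=[CH:3][CH2:9][C@@H:8](Cc2ncco2)[O:4]1`, C9-C8 and C6-O4 form, and the carbon bearing sulfur is bonded to the ring oxygen. Each pairing closes a ring of six atoms holding one oxygen, and on each C2-C3 rises to a double bond while C6-C2, C3-C9 and C8-O4 each drop to a single bond. Each pairing then comes in two forms, exo and endo, with the same bonds and a different relative configuration in the product: `CS[C@H]1C=CCO[C@@H]1Cc1ncco1` for exo ortho, `CS[C@@H]1C=CCO[C@@H]1Cc1ncco1` for endo ortho, `CS[C@@H]1C=CC[C@@H](Cc2ncco2)O1` for exo meta and `CS[C@@H]1C=CC[C@H](Cc2ncco2)O1` for endo meta.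

Four transition states stand to be compared, and in each the reacting atoms form a ring of six atoms. What lengths do the two forming bonds reach in each? How high is each barrier above the separated molecules? Does the choice of pairing count for the barrier, or the choice between exo and endo? And what do the reaction energies do alongside?

Bond orders enter beside the lengths: bond orders are Wiberg bond orders in the IAO basis, at B3LYP-D3(BJ)/def2-SVP. Start with the ortho pairing. The optimised structure has C6-C8 at 2.10 Å and C9-O4 at 1.95 Å at the transition state of the exo ortho path, with a synchronicity of 0.95 at the transition state of the exo ortho path. Here on average the two forming bonds stand at 44% of their change in bond order at the transition state of the exo ortho path. The endo form is built from the same two bonds, and the calculation finds C6-C8 at 2.07 Å and C9-O4 at 1.93 Å at the transition state of the endo ortho path, with a synchronicity of 0.97 at the transition state of the endo ortho path. For this structure, on average the two forming bonds stand at 46% of their change in bond order at the transition state of the endo ortho path.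

The meta pairing brings in the other two bonds. Its exo form shows C9-C8 at 1.95 Å and C6-O4 at 2.22 Å at the transition state of the exo meta path, with a synchronicity of 0.63 at the transition state of the exo meta path. In this form, on average the two forming bonds stand at 39% of their change in bond order at the transition state of the exo meta path. Its endo form has C9-C8 at 1.89 Å and C6-O4 at 2.28 Å at the transition state of the endo meta path, with a synchronicity of 0.58 at the transition state of the endo meta path. For this last structure, on average the two forming bonds stand at 39% of their change in bond order at the transition state of the endo meta path.

Now the energies. Energies are given in electronic energy at ωB97M-V/def2-TZVP//B3LYP-D3(BJ)/def2-SVP in the gas phase and a barrier is counted from the separated molecules, unless something else is named. The calculation places the four paths in rising order of the barrier in electronic energy above the separated molecules at ωB97M-V/def2-TZVP//B3LYP-D3(BJ)/def2-SVP in the gas phase: the exo meta path, 16.7 kcal/mol, and the endo meta path, 16.9 kcal/mol, about the same; the exo ortho path, 22.7 kcal/mol, and the endo ortho path, 22.9 kcal/mol, about the same. Within the meta pairing, the barrier in electronic energy above the separated molecules at ωB97M-V/def2-TZVP//B3LYP-D3(BJ)/def2-SVP in the gas phase of the endo meta path and that of the exo meta path lie 0.2 kcal/mol apart, which counts as about the same. The exo meta path and the endo meta path lie too close to name a winner. Between the two exo paths, the barrier in electronic energy above the separated molecules at ωB97M-V/def2-TZVP//B3LYP-D3(BJ)/def2-SVP in the gas phase of the exo meta path lies 6.0 kcal/mol below that of the exo ortho path. Between exo meta and endo ortho, the barrier in electronic energy above the separated molecules at ωB97M-V/def2-TZVP//B3LYP-D3(BJ)/def2-SVP in the gas phase of the endo ortho path lies 6.2 kcal/mol above that of the exo meta path. The series spans a range of 6.2 kcal/mol between the lowest and the highest value of the barrier in electronic energy above the separated molecules at ωB97M-V/def2-TZVP//B3LYP-D3(BJ)/def2-SVP in the gas phase in the series.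

Where does each transition state stand along its path? For the ortho pairing, the transition state of the exo ortho path is central, and the transition state of the endo ortho path is central. For the meta pairing, the transition state of the exo meta path is early, and the transition state of the endo meta path is early. Which of the two new bonds has come further on the meta paths? C9-C8 is further along than C6-O4 at the transition state of the exo meta path, and C9-C8 is further along than C6-O4 at the transition state of the endo meta path.

Turning to the products, the four paths stand in rising order of the reaction energy in electronic energy between the separate, relaxed molecules of the two sides at ωB97M-V/def2-TZVP//B3LYP-D3(BJ)/def2-SVP in the gas phase: the exo meta path, -32.5 kcal/mol; the endo ortho path, -30.2 kcal/mol, and the endo meta path, -30.0 kcal/mol, about the same; the exo ortho path, -28.3 kcal/mol. Does the reaction energy go along with the barrier here? Among the four paths, in every pair that differs in both, the lower barrier in electronic energy above the separated molecules at ωB97M-V/def2-TZVP//B3LYP-D3(BJ)/def2-SVP in the gas phase goes with the lower reaction energy between the separate, relaxed molecules of the two sides; in one further pair the barrier differs though the reaction energy does not.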